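Which bonds have to be made and broken in `C[C@:2]1([CH:7]=O)[CH:3]=[CH:1][CH:9]=[C:5]1c1ccc(C(F)(F)F)cc1>>C[C:2]1=[C:5](c2ccc(C(F)(F)F)cc2)[CH:9]=[CH:1][C@@H:3]1[CH:7]=O`, and what barrier does the calculation give for that step?

The bond to be made is C7-C3, and the bond to be broken is C7-C2. The step drawn here, read from left to right, is a [1,5]-sigmatropic shift of an acyl group around a cyclopentadiene ring.

Take the reactant atom by atom. It is a cyclopentadiene, a five-membered carbon ring. Going round the ring, the atoms are C2, C3, C1, C9 and C5, and C5 is bonded back to C2. C2 is the one saturated ring atom, a quaternary stereocentre with four different neighbours: a methyl group, the formyl carbon C7, and the ring atoms C3 and C5. The ring double bonds are C3-C1 and C9-C5, and the single bond C1-C9 joins them. C3, C1 and C9 each carry one hydrogen. C5 carries a phenyl ring, which bears a trifluoromethyl group at its para position. C7 carries a doubly bonded oxygen and one hydrogen, and it keeps both in this step.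

Now the ring bonds. Losing C7-C2 and gaining C7-C3 changes the bonding pattern around the whole ring. C2-C5 rises to a double bond, and C1-C9 rises to a double bond. C3-C1 drops to a single bond, and C9-C5 drops to a single bond.

What is new in the product is a saturated C3, a stereocentre as drawn, holding its hydrogen and the formyl group, and a double bond between the ring carbon with the methyl group and the ring carbon with the phenyl ring.

Electronic energies in the gas phase, barriers from the reactant at its lowest located minimum; both levels on geometries from B3LYP-D3(BJ)/def2-SVP.

At M06-2X/def2-TZVP this step's barrier is 14.6 kcal/mol, at ωB97M-V/def2-TZVP 16.0 kcal/mol: a move by +1.4 kcal/mol.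

Over 136 steps of the class, computed alike, that change has a median of +1.6 kcal/mol; its middle eight tenths run from +1.2 kcal/mol to +1.9 kcal/mol: this step lies inside that span.

In eight of ten or more of these steps the class's median, added to the barrier at M06-2X/def2-TZVP, gave the barrier at ωB97M-V/def2-TZVP to within 0.4 kcal/mol: on a next step of the class computed alike allow for that much.

For this step too the sum came within the allowance: 16.2 kcal/mol, 0.2 kcal/mol from its barrier at ωB97M-V/def2-TZVP; without the median added the miss is 1.4 kcal/mol; this step is one of the 136 steps counted.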